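`C[C@@H:2]1[CH:5]=[C:1](F)[CH2:6][C:4](=O)[O:8]1>>C/[CH:2]=[CH:5]\[C:1](F)=[CH2:6].O=[C:4]=[O:8]`

`C[C@H:2]1[CH:5]=[C:1](c2cc(F)cc(F)c2)[CH2:6][C:4](=O)[O:8]1>>C/[CH:2]=[CH:5]\[C:1](c1cc(F)cc(F)c1)=[CH2:6].O=[C:4]=[O:8]`

As drawn, from left to right, either reaction is a retro-hetero-Diels-Alder loss of carbon dioxide from a 3,6-dihydro-2-pyranone to a diene.

Both reactions start from a six-membered ring of five carbon atoms and one oxygen atom, and the ring atoms carry the same labels in each. Going round the ring, O8 is bonded to the carbonyl carbon C4, C4 to the methylene carbon C6, C6 to C1, C1 by a double bond to C5, C5 to C2, and C2, which bears a methyl group and one hydrogen, back to O8. In the fluoro member and in the 3,5-difluorophenyl member alike, two bonds break: C6-C4 and C2-O8. No pair of atoms that stands apart in the reactant becomes bonded. Further bonds change as drawn: C6-C1 rises to a double bond, C5-C2 rises to a double bond, O8-C4 rises to a double bond, and C1-C5 drops to a single bond. The two members differ in one group, the one on C1. In the fluoro member a fluorine atom is attached directly to C1; in the 3,5-difluorophenyl member C1 is attached directly to a carbon atom of the fluorinated benzene ring. C1 stands in neither of the two breaking bonds; it is bonded to C6, one end of the C6-C4 bond. One product is carbon dioxide, built from C4, O8 and the carbonyl oxygen. The other is the diene, a chain running C6, C1, C5, C2, with the varied group on C1 and the methyl group on C2.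

The zero of both barriers is the reactant at its lowest located minimum; each structure is the one optimised at B3LYP-D3(BJ)/def2-SVP, whatever the level of its energy; the kind of energy and the medium stay the same throughout: electronic energy, in the gas phase; no lower barrier is named where the two lie within 1.0 kcal/mol. The fluoro member comes to a barrier of 40.6 kcal/mol at B3LYP/def2-SVP, the 3,5-difluorophenyl member to one of 44.1 kcal/mol: the fluoro member has the lower barrier, by 3.5 kcal/mol. At B3LYP-D3(BJ)/def2-SVP the barrier is 39.5 kcal/mol for the fluoro member and 43.0 kcal/mol for the 3,5-difluorophenyl member; the gap is 3.5 kcal/mol, and the lower barrier is the fluoro member's. The fluoro member's barrier moves by -1.1 kcal/mol from B3LYP/def2-SVP to B3LYP-D3(BJ)/def2-SVP, the 3,5-difluorophenyl member's by -1.1 kcal/mol; the gap, the 3,5-difluorophenyl member's barrier less the fluoro member's, stays at +3.5 kcal/mol: unchanged to the tenth. Over 387 counted pairs, made of 306 reactions of this class, the same change of level moves a barrier by 0.9 kcal/mol in the median and a pair's gap by 0.4 kcal/mol, sizes without sign; eight of ten gaps move by 1.0 kcal/mol or less; 253 of the pairs have a gap that is called at B3LYP/def2-SVP: at B3LYP-D3(BJ)/def2-SVP the order is kept in 236 of these, turned round in none and too close to call in 17; this pair is one of those counted. If a further pair of this class is in question, the estimate of the gap at B3LYP-D3(BJ)/def2-SVP is the gap at B3LYP/def2-SVP, to within 1.0 kcal/mol in eight cases of ten; a barrier by itself moves by 0.9 kcal/mol in the median, at least twice as far as a gap (0.4 kcal/mol); how true either level is lies outside these numbers. Here the gap moves by 0.0 kcal/mol, which is within the allowance of 1.0 kcal/mol; the fluoro member has the lower barrier at B3LYP/def2-SVP and at B3LYP-D3(BJ)/def2-SVP alike: the order holds.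

How often such an estimate holds was counted on some computed cases of the class; for further cases it may hold less often.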